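`Clc1ccc([C:2]([CH:3]=[C:4]=[O:7])=[O:10])cc1.FC(F)(F)[CH:5]=[O:8]`

A chlorophenyl group sits on C2, and C2 also bears the carbonyl oxygen O10 and the carbon C3. C3 carries one hydrogen and links C2 to the ketene carbon C4, which is double-bonded to O7. In the second molecule the aldehyde carbon C5 bears a trifluoromethyl group and one hydrogen, and it is double-bonded to O8. The reaction as drawn is `Clc1ccc([C:2]([CH:3]=[C:4]=[O:7])=[O:10])cc1.FC(F)(F)[CH:5]=[O:8]>>FC(F)(F)[C@@H:5]1[O:10][C:2](c2ccc(Cl)cc2)=[CH:3][C:4](=[O:7])[O:8]1`. The step drawn here, read from left to right, is a [4+2] cycloaddition of an alpha-oxoketene with a carbonyl compound to a 1,3-dioxin-4-one. Two bonds form, O10-C5 and C4-O8. The drawn product holds a six-membered ring. Within it C2-C3 rises to a double bond, while O10-C2, C3-C4 and C5-O8 each drop to a single bond.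

From the structures one would expect C4 to be a strong electrophile, open to a lone pair of O8. The forecaster reasoned that C4-O8 would therefore develop first and that O10-C5 would lag behind. The forecaster expected the trifluoromethyl group to make C5 highly electrophilic. It reasoned that O10 would then attack C5 readily, so that the path would run in one stage through a single transition state with no intermediate. The forecaster judged the height of the barrier from the reactive ketene and the activated aldehyde. The forecaster reasoned that a strongly exothermic change should place the transition state early, with C4-O8 only partly formed and O10-C5 still long.

Barriers are counted from the complex of the two partners; unless something else is named they are given in electronic energy, in the gas phase, at B3LYP-D3(BJ)/def2-SVP. Bond orders are Wiberg bond orders in the IAO basis. Where on the path does the transition state lie? The transition state lies at 40% of the stretch of the path in which the bonds change. The blind forecast that the transition state would be early holds: judged by how far the bond changes have come, the transition state is early. That saddle point stands at a barrier of 6.7 kcal/mol in electronic energy above the complex of the two partners at B3LYP-D3(BJ)/def2-SVP in the gas phase. The same saddle point comes out at a barrier of 9.9 kcal/mol in electronic energy above the complex of the two partners at ωB97M-V/def2-TZVP//B3LYP-D3(BJ)/def2-SVP in the gas phase. The height of this climb: the blind forecast of 10.0 kcal/mol for the barrier in electronic energy above the complex of the two partners at B3LYP-D3(BJ)/def2-SVP in the gas phase was 3.3 kcal/mol too high.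

For O10-C5 and C4-O8, at 49% of the stretch of the path in which the bonds change the electronic energy at B3LYP-D3(BJ)/def2-SVP in the gas phase is 6.3 kcal/mol above the complex of the two partners, with O10-C5 at 1.94 Å (bond order 0.34), C4-O8 at 2.03 Å (0.25). Along O10-C5, O10-C5 reaches half of its change at 61% of the stretch of the path in which the bonds change. Along C4-O8, C4-O8 reaches half of its change at 66% of that stretch. The blind forecast that C4-O8 would change before O10-C5 along the path is one that the numbers lean against: they put O10-C5 ahead, though not by enough on every measure for a firm call. Returning to O10-C5 and C4-O8, at 98% of the stretch of the path in which the bonds change the electronic energy at B3LYP-D3(BJ)/def2-SVP in the gas phase is 18.3 kcal/mol below the complex of the two partners, with O10-C5 at 1.44 Å (bond order 0.90), C4-O8 at 1.43 Å (0.89). At 98% of that stretch the path is not yet at its end: the energy there lies 7.9 kcal/mol above the minimum at the product end of the path. The calculation gives a reaction energy of -26.2 kcal/mol in electronic energy between the minima at the two ends of the path at B3LYP-D3(BJ)/def2-SVP in the gas phase. The blind forecast that the path would run in one stage holds: the path runs in one stage.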